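What has to happen to the bonds in `C[S@:2](=[N:4]C(=O)C1CC1)[C:3](C)(C)[CH3:7]>>C[S:2][NH:4]C(=O)C1CC1.C[C:3](C)=[CH2:7]`, and what does the step cost?

One bond has to form and two have to break: H7-N4 forms, while H7-C7 and C3-S2 break. The step drawn here, read from left to right, is a syn elimination of a sulfilimine over five centres, the nitrogen taking the beta hydrogen, giving an alkene and a sulfenamide.

The five centres are N4, S2, C3, C7 and H7. They make up a chain in the reactant: N4 is bonded to S2, S2 to C3, C3 to C7 and C7 to H7, and the two ends of the chain, N4 and the former H7, are unbonded. S2 is drawn with a defined configuration and carries a methyl group, C3, and a double bond to N4. N4 bears an acyl group, a carbonyl whose carbon is attached to a cyclopropane ring, and it has no hydrogen. C3 also has no hydrogen: besides S2 and C7 it carries two methyl groups. C7 is a methyl carbon with three hydrogens, H7 among them.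

Two molecules result. In the sulfenamide, the new N-H bond stands on N4, which also bears the acyl group and a single bond to S2, and S2 has lost its link to carbon C3. In the alkene, C7-C3 rises to a double bond, with C7 as the methylene end.

One level throughout, B3LYP-D3(BJ)/def2-SVP, geometries and harmonic frequencies included; 298.15 K, an ideal gas at 1 atm; in this class one molecule passes through the saddle point; each barrier is taken from the reactant at its lowest located minimum. A free energy of activation holds more than the electronic barrier: the changes in zero-point energy and thermal enthalpy, and the entropy change times minus the temperature. On this step a correction of -3.8 kcal/mol links the electronic barrier, 20.6 kcal/mol, to the barrier in free energy, 16.8 kcal/mol. By itself the entropy term is -0.2 kcal/mol: on one molecule's way to the saddle point, translation and nearly all rotation stay as they were. 95 steps counted for the class: a median correction of -3.6 kcal/mol, four in five between -4.2 kcal/mol and -3.1 kcal/mol; this step's correction lies inside that range. A margin of 0.6 kcal/mol around the electronic barrier less 3.6 kcal/mol took in at least four in five of these steps: keep it for a further step. Applied here the rule yields 17.0 kcal/mol, the calculation 16.8 kcal/mol; that leaves 0.2 kcal/mol, which is inside the margin. B3LYP-D3(BJ)/def2-SVP puts this step's electronic barrier too low: on the same geometries ωB97M-V/def2-TZVP gives 32.6 kcal/mol.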